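`[CH:2]#[N+:8][CH2-:4].O=[N+]([O-])c1ccc(C[C:6]#[CH:5])cc1`

On the alkyne partner, C5 carries a single hydrogen and C6 carries a methylene linked to a benzene ring with a nitro group at its far end. On the other partner, C2 carries a hydrogen and is triple-bonded to N8, and N8, with a formal positive charge, is joined to C4, a methylene end with a formal negative charge. The step as drawn is `[CH:2]#[N+:8][CH2-:4].O=[N+]([O-])c1ccc(C[C:6]#[CH:5])cc1>>O=[N+]([O-])c1ccc(C[C:6]2=[CH:5][CH:2]=[N:8][CH2:4]2)cc1`. The step drawn here, read from left to right, is a 1,3-dipolar cycloaddition of a nitrile ylide to an alkyne. The new bonds are C2-C5 and C4-C6. The product carries a five-membered ring.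

From the structures one would expect the nitro group to do little at the reacting carbons, with a saturated methylene between them. The forecaster reasoned that a terminal alkyne would be a somewhat weaker partner than an alkene. It thought a nitrile ylide would be very reactive, and it expected a low barrier above the separated molecules. The forecaster pictured two pi bonds turning into two carbon-carbon sigma bonds. It thought the charge-separated ylide would be quenched on the way. It expected a strongly downhill reaction on those grounds.

How high is the climb, then? Unless something else is named, an energy here is an electronic energy at ωB97M-V/def2-TZVP on geometries from B3LYP-D3(BJ)/def2-SVP in the gas phase and a barrier is counted from the separated molecules. The calculation arrives at a barrier of 8.6 kcal/mol at ωB97M-V/def2-TZVP//B3LYP-D3(BJ)/def2-SVP in the gas phase, in electronic energy, above the separated molecules. The blind forecast of 8.0 kcal/mol for the barrier in electronic energy above the separated molecules at ωB97M-V/def2-TZVP//B3LYP-D3(BJ)/def2-SVP in the gas phase came out 0.6 kcal/mol too low, which counts as a hit.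

The same saddle point can be quoted in other kinds of energy. Going one kind at a time, the next figure is a barrier of 9.8 kcal/mol at ωB97M-V/def2-TZVP//B3LYP-D3(BJ)/def2-SVP in the gas phase, in electronic energy with zero-point energy, above the separated molecules. Next in line is a barrier of 9.3 kcal/mol at ωB97M-V/def2-TZVP//B3LYP-D3(BJ)/def2-SVP in the gas phase, in enthalpy, above the separated molecules. Free energy then brings a barrier of 21.3 kcal/mol at ωB97M-V/def2-TZVP//B3LYP-D3(BJ)/def2-SVP in the gas phase, in free energy (harmonic, 1 atm), above the separated molecules. The treatment of low modes after Grimme gives each vibration an entropy between that of a harmonic oscillator and that of a free rotor, closer to the rotor the softer the vibration, while zero-point energy and enthalpy stay harmonic. That treatment yields a barrier of 22.1 kcal/mol at ωB97M-V/def2-TZVP//B3LYP-D3(BJ)/def2-SVP in the gas phase, in free energy (low modes after Grimme, 1 atm), above the separated molecules. Changing the standard state gives a barrier of 19.5 kcal/mol at ωB97M-V/def2-TZVP//B3LYP-D3(BJ)/def2-SVP in the gas phase, in free energy (harmonic, 1 M), above the separated molecules. The same change under the Grimme treatment gives a barrier of 20.2 kcal/mol at ωB97M-V/def2-TZVP//B3LYP-D3(BJ)/def2-SVP in the gas phase, in free energy (low modes after Grimme, 1 M), above the separated molecules.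

The level of theory is the other choice here. Back with the bare electronic energy, on the geometries optimised at B3LYP-D3(BJ)/def2-SVP, the saddle point's and those of the minima on both sides, the barrier in electronic energy above the separated molecules in the gas phase comes to 6.0 kcal/mol at B3LYP-D3(BJ)/def2-SVP, 4.4 kcal/mol at B3LYP-D3(BJ)/6-31G(d), 7.6 kcal/mol at B3LYP-D3(BJ)/def2-TZVP, 8.3 kcal/mol at ωB97X-D/def2-SVP and 8.6 kcal/mol at ωB97M-V/def2-TZVP. Taken singly, with B3LYP-D3(BJ)/def2-SVP as the reference, B3LYP-D3(BJ)/6-31G(d)//B3LYP-D3(BJ)/def2-SVP gives a barrier, counted from the separated molecules, that is 1.6 kcal/mol lower, in electronic energy in the gas phase. In the same way, with B3LYP-D3(BJ)/def2-SVP as the reference, B3LYP-D3(BJ)/def2-TZVP//B3LYP-D3(BJ)/def2-SVP gives a barrier, counted from the separated molecules, that is 1.6 kcal/mol higher, in electronic energy in the gas phase. Likewise, with B3LYP-D3(BJ)/def2-SVP as the reference, ωB97X-D/def2-SVP//B3LYP-D3(BJ)/def2-SVP gives a barrier, counted from the separated molecules, that is 2.3 kcal/mol higher, in electronic energy in the gas phase.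

Where the step leads comes last. The step comes to a reaction energy of -95.6 kcal/mol at ωB97M-V/def2-TZVP//B3LYP-D3(BJ)/def2-SVP in the gas phase, in electronic energy, between the separate, relaxed molecules of the two sides. The blind forecast of -68.0 kcal/mol for the reaction energy in electronic energy between the separate, relaxed molecules of the two sides at ωB97M-V/def2-TZVP//B3LYP-D3(BJ)/def2-SVP in the gas phase came out 27.6 kcal/mol too high. The path spans a reaction energy of -91.0 kcal/mol at ωB97M-V/def2-TZVP//B3LYP-D3(BJ)/def2-SVP in the gas phase, in electronic energy, between the minima at the two ends of the path. The same path also carries a reaction energy of -87.6 kcal/mol at B3LYP-D3(BJ)/def2-SVP in the gas phase, in electronic energy, between the minima at the two ends of the path.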